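How high is the barrier for `[OH:3][CH3:6].[H]/[N:2]=[C:5](\C)C(C)N>>[O:3]=[CH2:6].CC(N)[CH:5](C)[NH2:2]`, and what does its transition state look like?

The forecaster pictured two hydrogens moving from one molecule to the other through a cyclic transition state, with no catalyst on either side. Let us name the players: partner A is `[CH3:6][OH:3]`, which bears H6, O3, C6 and H3, and partner B is `[H]/[N:2]=[C:5](\C)C(C)N`, which bears N2 and C5. Reading the drawn structures, C6-H6 and O3-H3 break, while C5-H3 and N2-H6 form. C6-O3 rises to a double bond and C5-N2 drops to a single bond. Counted around, O3, H3, C5, N2, H6 and C6 make up a ring of six atoms at the transition state.

The forecaster reasoned that partner A should be a poor hydride donor, since the carbonyl it yields would be the least stabilized of its kind. It reasoned that the methyl and aminoethyl groups on C5 should make that carbon a reluctant acceptor. It judged that nothing in either partner would catalyze the transfer. It expected the bonds lost and the bonds gained to leave the step close to thermoneutral. The forecaster concluded that a double transfer with no acid or metal to help should be costly. It expected the motion at C6-H6 to be the harder of the two transfers and the more advanced. It expected O3-H3 to stretch as well, with that proton motion easier and lagging slightly. With the two transfers strongly coupled, the transition state should sit near the middle of the path, neither clearly early nor clearly late.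

Now to the calculation. Start with the saddle point itself, which has a single imaginary frequency of 1627i cm-1, and the path runs in one stage.

You asked about height, and energies come next. As a convention for what comes, unless something else is named, an energy here is an electronic energy at ωB97M-V/def2-TZVP on geometries from B3LYP-D3(BJ)/def2-SVP in the gas phase, and a barrier is counted from the separated molecules. What does each partner pay to reach the geometry of the saddle point? For partner A the calculation assigns an electronic distortion energy of partner A of 50.1 kcal/mol at B3LYP-D3(BJ)/def2-SVP in the gas phase. For partner B the figure is an electronic distortion energy of partner B of 15.7 kcal/mol at B3LYP-D3(BJ)/def2-SVP in the gas phase. Against these stands an electronic interaction energy of -28.9 kcal/mol between the two distorted partners at the transition state at B3LYP-D3(BJ)/def2-SVP in the gas phase. The climb comes out first as a 37.0 kcal/mol barrier in electronic energy above the separated molecules at B3LYP-D3(BJ)/def2-SVP in the gas phase. The answer to your question is a 50.6 kcal/mol barrier in electronic energy above the separated molecules at ωB97M-V/def2-TZVP//B3LYP-D3(BJ)/def2-SVP in the gas phase. The blind forecast of 35.0 kcal/mol for the barrier in electronic energy above the separated molecules at ωB97M-V/def2-TZVP//B3LYP-D3(BJ)/def2-SVP in the gas phase was 15.6 kcal/mol too low.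

Now the two bonds that break. The oxygen bond of partner A shows O3-H3 at 0.99 Å at the reactant end of the path and then O3-H3 at 1.15 Å at the transition state. The forecast of 1.20 Å for O3-H3 was 0.05 Å too long, which counts as a hit. The carbon bond that breaks shows C6-H6 at 1.11 Å at the reactant end of the path and then C6-H6 at 1.46 Å at the transition state. The forecast of 1.40 Å for C6-H6 was 0.06 Å too short, which counts as a hit.

For the bonds that form, the saddle point has C5-H3 at 1.42 Å and N2-H6 at 1.20 Å. Their end values are C5-H3 at 1.11 Å at the product end of the path and N2-H6 at 1.02 Å.

Lengths alone leave open how far each bond has come, and for that we turn to bond orders. Here charges are IAO charges and bond orders are Wiberg bond orders in the IAO basis, at B3LYP-D3(BJ)/def2-SVP. Around the ring, the two bonds between heavy atoms stand at a C6-O3 bond order of 1.28 at the transition state and a C5-N2 bond order of 1.32. Of the bonds that break, O3-H3 has covered 27% of the way to its product bond order, and C6-H6 has covered 63% of the way to its product bond order. Of the bonds that form, C5-H3 has covered 37% of the way to its product bond order, and N2-H6 has covered 62% of the way to its product bond order. Across all of them, on average the four forming and breaking bonds stand at 48% of their change in bond order. The blind forecast that the transition state would be central holds: the transition state is central.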